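The bonds to be made in `c1csc([C:8]#[N+:9][O-:3])c1.C[C:4](C)=[CH:6]F>>C[C:4]1(C)[O:3][N:9]=[C:8](c2cccs2)[C@H:6]1F` are two: C8-C6 and O3-C4. Nothing has to break outright, but check what the drawing asks of the bonds already there. C6-C4 is double on the left and drops to a single bond on the right. C8-N9 is drawn triple on the left and double on the right.

Now read the atoms one at a time. In the left-hand molecule, C8 carries the thiophene ring and is joined to N9, which bears the formal plus charge; N9 is joined to O3, which bears the formal minus charge. In the right-hand molecule, C4 carries two methyl groups, while C6 carries one hydrogen and the fluorine. Follow the links round the new skeleton: O3 to C4, C4 to C6, C6 to C8, C8 to N9, and N9 back to O3. So a ring of five atoms closes, with the thiophene ring staying on C8, the fluorine on C6 and both methyl groups on C4.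

The step drawn here, read from left to right, is a 1,3-dipolar cycloaddition of a nitrile oxide to an alkene.

You want to know three things about the top of this path, and for that you need the conventions behind the numbers. The level is B3LYP-D3(BJ)/def2-SVP in the gas phase, the energies are given in electronic energy and a barrier is counted from the complex of the two partners, unless something else is named. For the bonds, the bond orders are of Wiberg's kind, in the IAO basis and the charges are IAO charges.

Take the forming bonds C8-C6 and O3-C4: at 1% of the stretch of the path in which the bonds change, the electronic energy at B3LYP-D3(BJ)/def2-SVP in the gas phase is 12.3 kcal/mol above the complex of the two partners, with C8-C6 at 2.50 Å (bond order 0.06), O3-C4 at 2.60 Å (0.04).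

Where does the transition state lie? The transition state is reached at 28% of the stretch of the path in which the bonds change. How high does it stand? The calculation arrives at a barrier of 18.7 kcal/mol above the complex of the two partners, in electronic energy at B3LYP-D3(BJ)/def2-SVP in the gas phase. Beside it stands a barrier of 20.8 kcal/mol above the complex of the two partners, in electronic energy at ωB97M-V/def2-TZVP//B3LYP-D3(BJ)/def2-SVP in the gas phase. And how early or late is that saddle point? At the transition state the two forming bonds stand, on average, at 26% of their change in bond order; under 40% counts as early and over 60% as late, so it is early; the per cent of the stretch measures something else, the place on the way. Along the path the bonds change in one stage.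

On the far side of the barrier, look again at C8-C6 and O3-C4: at 48% of the stretch of the path in which the bonds change, the electronic energy at B3LYP-D3(BJ)/def2-SVP in the gas phase is 12.8 kcal/mol above the complex of the two partners, with C8-C6 at 1.94 Å (bond order 0.61), O3-C4 at 2.21 Å (0.39). From the point at 48% of that stretch the energy has 48.7 kcal/mol yet to fall to the minimum at the product end of the path. For the step you get a -35.9 kcal/mol reaction energy between the minima at the two ends of the path, in electronic energy at B3LYP-D3(BJ)/def2-SVP in the gas phase. This step's reaction energy is better taken from ωB97M-V/def2-TZVP, which on the same geometries gives -46.5 kcal/mol.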